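Shown `[H]/N=[C:6](/C)[CH2:3]/[CH:4]=[CH:9]\C>>[H]/N=[C:6](/C)[CH:9](C)[CH:4]=[CH2:3]`, the forecaster thought of a shift along an allyl unit, with the imine carbon C6 moving from one end of that unit to the other. In the drawing, C6 carries the imine nitrogen and a methyl group, and it is bonded to the methylene carbon C3. C3 is joined to C4, and C4 is double-bonded to C9, which bears the second methyl group. In the step C3-C6 breaks and C6-C9 forms, while C3-C4 rises to a double bond and C4-C9 drops to a single bond. The reacting atoms form a ring of four atoms at the transition state.

The forecaster reasoned that this was a four-electron suprafacial shift, which orbital symmetry would disfavour. It reasoned that the step should therefore pass through a diradical-like arrangement, with the allyl fragment close to a free allyl radical and C6 like an imidoyl radical. The barrier should then approach the energy needed to cleave C3-C6 homolytically and fall somewhat short of it. The forecaster judged that bond to be weakened by the allyl unit on one side and by the double-bonded C6 on the other. A barrier well above those of six-centre rearrangements was expected.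

The forecaster reasoned that the two ends should be close in energy, with an internal cis alkene on one side and a terminal alkene on a more branched skeleton on the other. The saddle should then sit centrally, with both partial bonds long and of similar length. The forming C6-C9 bond was expected to be slightly the longer of the two, because the forecaster thought the methyl group on C9 would get in the way of the incoming carbon and the product might lie marginally uphill.

Now for the calculation. Energies are given in electronic energy at ωB97M-V/def2-TZVP//B3LYP-D3(BJ)/def2-SVP in the gas phase, unless something else is named, and a barrier is counted from the minimum at the reactant end of the path. The energy balance of the step is a reaction energy in electronic energy between the minima at the two ends of the path at ωB97M-V/def2-TZVP//B3LYP-D3(BJ)/def2-SVP in the gas phase that comes to 1.3 kcal/mol. The climb appears as a barrier in electronic energy above the minimum at the reactant end of the path at ωB97M-V/def2-TZVP//B3LYP-D3(BJ)/def2-SVP in the gas phase that comes to 82.9 kcal/mol. The blind forecast of 52.0 kcal/mol for the barrier in electronic energy above the minimum at the reactant end of the path at ωB97M-V/def2-TZVP//B3LYP-D3(BJ)/def2-SVP in the gas phase came out 30.9 kcal/mol too low.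

The structure at the top of that climb is a saddle with a single imaginary frequency of 428i cm-1. For the new bond, the path offers C6-C9 at 1.54 Å at the product end of the path and C6-C9 at 2.24 Å at the transition state. The forecast of 2.32 Å for C6-C9 came out 0.08 Å too long, which counts as a hit. The old bond shows C3-C6 at 1.53 Å at the reactant end of the path and C3-C6 at 2.20 Å at the transition state. The forecast of 2.25 Å for C3-C6 came out 0.05 Å too long, which counts as a hit. Set side by side, C3-C6 at the transition state, 2.20 Å, is shorter than C6-C9, 2.24 Å.

Bonding comes next, and charges are IAO charges and bond orders are Wiberg bond orders in the IAO basis, at B3LYP-D3(BJ)/def2-SVP. The two bonds that trade places appear as C6-C9 with a bond order of 0.24 at the transition state and C3-C6 with a bond order of 0.26. The allyl unit has C3-C4 with a bond order of 1.21 and C4-C9 with a bond order of 1.21. The migrating carbon carries a charge of 0.20 e on C6 at the reactant end of the path and a charge of 0.26 e on C6 at the transition state. The end it leaves has a charge of -0.27 e on C3 at the reactant end of the path and a charge of -0.38 e on C3 at the transition state. The end it reaches has a charge of -0.13 e on C9 at the reactant end of the path and a charge of -0.19 e on C9 at the transition state.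

How far have the two bonds come? C6-C9 stands at 24% of its change in bond order, and C3-C6 stands at 75% of its change in bond order. At the transition state, C6-C9 is less advanced than C3-C6. The two forming and breaking bonds have made 49% of their change in bond order on average at the transition state, with a synchronicity of 0.48 at the transition state. As for the course of the path, the path runs in one stage. The blind forecast that the transition state would be central holds: the saddle point is central.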